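`COC(=O)c1ccc([C:4]#[N+:9][CH-:2][C:7](C)=[CH2:3])cc1>>COC(=O)c1ccc([C:4]2=[N:9][CH:2]=[C:7](C)[CH2:3]2)cc1`

`C[Si](C)(C)C[C:4]#[N+:9][CH-:2][C:7](C)=[CH2:3]>>C[Si](C)(C)C[C:4]1=[N:9][CH:2]=[C:7](C)[CH2:3]1`

Each of the two reactions drawn here, read from left to right, is a 1,5-electrocyclisation of a C-vinyl nitrile ylide.

What stays the same in both reactions is a chain of five atoms: C4, N9, C2, C7 and C3, in that order. C4 is triple-bonded to N9, N9 carries the formal plus charge, and C2, a carbon with one hydrogen, carries the formal minus charge. C2 is joined to C7, which bears a methyl group and is double-bonded to C3, a methylene end. The 4-(methoxycarbonyl)phenyl member and the (trimethylsilyl)methyl member share all of this. In each reaction the two ends of the chain meet: C4-C3 forms, and a ring closes. No bond breaks as drawn. C2-C7 rises to a double bond and C7-C3 drops to a single bond. C4-N9 is drawn triple in the reactant and double in the product, and both formal charges are gone in the product.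

The one group that is changed sits directly on C4, an atom that gains a bond. In the 4-(methoxycarbonyl)phenyl member it is a benzene ring, joined to C4 through one ring carbon, with a methyl ester on the ring carbon opposite. In the (trimethylsilyl)methyl member it is a methylene carbon carrying a silicon atom with three methyl groups. Each product is a neutral five-membered ring of four carbons and one nitrogen, with the changed group still on C4 and the methyl group still on C7.

Either member's barrier starts from the reactant at its lowest located minimum; the barriers are told at B3LYP-D3(BJ)/def2-SVP, in the gas phase, all of them; each structure is optimised at B3LYP-D3(BJ)/def2-SVP, and the harmonic frequencies are computed on it at the same level; a gap is called only where it is larger than 1.0 kcal/mol; 298.15 K and 1 atm, ideal gas, are the conditions of the free energies. For the 4-(methoxycarbonyl)phenyl member the barrier in electronic energy is 12.6 kcal/mol, for the (trimethylsilyl)methyl member it is 12.7 kcal/mol: the two lie 0.1 kcal/mol apart, too close to call. In free energy, the 4-(methoxycarbonyl)phenyl member has a barrier of 13.4 kcal/mol and the (trimethylsilyl)methyl member one of 12.2 kcal/mol; the gap is 1.2 kcal/mol, and the lower barrier is the (trimethylsilyl)methyl member's. The barriers move by +0.8 kcal/mol for the 4-(methoxycarbonyl)phenyl member and by -0.5 kcal/mol for the (trimethylsilyl)methyl member between electronic energy and free energy; taken as the (trimethylsilyl)methyl member's barrier less the 4-(methoxycarbonyl)phenyl member's, the gap is +0.1 kcal/mol in electronic energy and -1.2 kcal/mol in free energy, a move of 1.3 kcal/mol. Among 112 counted pairs that 98 reactions of the class form, by size, the median move is 0.8 kcal/mol for a barrier and 0.4 kcal/mol for a gap, and eight gaps of ten move by 1.1 kcal/mol or less; of the 57 pairs whose gap is called in electronic energy, the order is kept in free energy by 43, turned round by 1 and too close to call for 13; the count holds this pair too. If a further pair of this class is in question, the gap in free energy is usually found within 1.1 kcal/mol of the gap in electronic energy; against a gap's 0.4 kcal/mol, a barrier's own median move is 0.8 kcal/mol: twice as much or more; none of these numbers says how accurate the harmonic treatment is. Here the gap moves by 1.3 kcal/mol and so lies beyond the 1.1 kcal/mol that eight of ten keep; too close to call in electronic energy, the pair's order is called in free energy: the (trimethylsilyl)methyl member has the lower barrier.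

How often such an estimate holds was counted on some computed cases of the class; for further cases it may hold less often.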